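Start with the ring. In `CCC[C:5]#[N+:8][N-:7]C.FC(F)(F)[N:1]=[CH2:3]>>CCC[C:5]1=[N:8][N:7](C)[CH2:3][N:1]1C(F)(F)F` the reacting atoms at the saddle point form a ring of five atoms: C5, N8, N7, C3 and N1.

Reading the left side: C5 carries the propyl chain and is drawn triple to N8, which bears the formal plus charge. N7 bears the formal minus charge and a methyl group. In the other partner, N1 carries the trifluoromethyl group and is drawn double to the methylene carbon C3. On the right, the formal charges are gone. Two bonds form, C5-N1 and N7-C3. N1-C3 drops to a single bond, and C5-N8 is drawn double. In the product, C3 is a methylene carbon between N7 and N1, and the propyl chain is still on C5.

The step drawn here, read from left to right, is a 1,3-dipolar cycloaddition of a nitrile imine to an imine.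

The saddle point and the minima on both sides were optimised at B3LYP-D3(BJ)/def2-SVP. Every other level here is a single point on those structures. So the open questions for later me: how high is the barrier at the geometry's own level, what do the three single points give, and how far is each from that first value? Same questions for the two ends of the path.

Energies are given in electronic energy at B3LYP-D3(BJ)/def2-SVP in the gas phase and a barrier is counted from the complex of the two partners, unless something else is named. For the climb out of the complex, the calculation has a barrier of 1.7 kcal/mol above the complex of the two partners, in electronic energy at B3LYP-D3(BJ)/def2-SVP in the gas phase.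

Now the single points, one at a time. The first comes out at a barrier of 2.3 kcal/mol above the complex of the two partners, in electronic energy at M06-2X/6-31G(d)//B3LYP-D3(BJ)/def2-SVP in the gas phase. The second has a barrier of 2.6 kcal/mol above the complex of the two partners, in electronic energy at M06-2X/6-311+G(d,p)//B3LYP-D3(BJ)/def2-SVP in the gas phase. The third has a barrier of 3.6 kcal/mol above the complex of the two partners, in electronic energy at M06-2X/def2-TZVP//B3LYP-D3(BJ)/def2-SVP in the gas phase.

Next, the far end of the path, where the neutral product sits. How much energy separates the two minima? The geometry's own level has a reaction energy that comes to -55.9 kcal/mol between the minima at the two ends of the path, in electronic energy at B3LYP-D3(BJ)/def2-SVP in the gas phase. In the same order as before, the first single point has a reaction energy that comes to -62.5 kcal/mol between the minima at the two ends of the path, in electronic energy at M06-2X/6-31G(d)//B3LYP-D3(BJ)/def2-SVP in the gas phase. The second has a reaction energy that comes to -59.4 kcal/mol between the minima at the two ends of the path, in electronic energy at M06-2X/6-311+G(d,p)//B3LYP-D3(BJ)/def2-SVP in the gas phase. The third has a reaction energy that comes to -58.3 kcal/mol between the minima at the two ends of the path, in electronic energy at M06-2X/def2-TZVP//B3LYP-D3(BJ)/def2-SVP in the gas phase.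

Last item: the barrier at each single point, set against the geometry's own level, keeping that order. For the first pair, from B3LYP-D3(BJ)/def2-SVP to M06-2X/6-31G(d)//B3LYP-D3(BJ)/def2-SVP the barrier, counted from the complex of the two partners, moves by 0.6 kcal/mol: the two values count as about the same; both barriers are in electronic energy in the gas phase. For the second pair, from B3LYP-D3(BJ)/def2-SVP to M06-2X/6-311+G(d,p)//B3LYP-D3(BJ)/def2-SVP the barrier, counted from the complex of the two partners, moves by 0.9 kcal/mol: the two values count as about the same; both barriers are in electronic energy in the gas phase. For the third pair, from B3LYP-D3(BJ)/def2-SVP to M06-2X/def2-TZVP//B3LYP-D3(BJ)/def2-SVP the barrier, counted from the complex of the two partners, rises by 1.9 kcal/mol; both barriers are in electronic energy in the gas phase.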